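Which bonds change in `C[C:4](C)=[S+:6][O-:5].CC(=O)N(C)C[C:9]#[CH:7]>>CC(=O)N(C)C[C:9]1=[CH:7][O:5][S:6][C:4]1(C)C`, and how high is the barrier of this step?

The ring of atoms in which the bonds change holds five atoms at the saddle point: C4, S6, O5, C7 and C9. Three of them come from `C[C:4](C)=[S+:6][O-:5]`. There C4 carries two methyl groups and a double bond to S6, S6 bears the formal positive charge, and O5, singly bonded to S6, bears the formal negative charge. The two ends of this chain are C4 and O5.

The other two ring atoms come from `[CH:7]#[C:9]CN(C)C(C)=O`, a terminal alkyne. C7 is its terminal carbon and keeps its hydrogen. C9 carries the methylene group, which leads to an amide nitrogen that also bears a methyl group and an acetyl group.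

The product `CC(=O)N(C)C[C:9]1=[CH:7][O:5][S:6][C:4]1(C)C` tells which end meets which. C4 is bonded to C9 there, and O5 is bonded to C7: the carbon end of the chain goes to the substituted alkyne carbon, and the oxygen end goes to the terminal one. So C4-C9 forms and O5-C7 forms, both in the same step. C4-S6 drops to a single bond, and C9-C7 drops to a double bond. S6-O5 is drawn single on both sides of the arrow, and the formal charges on S6 and O5 are gone from the product as drawn.

Walking round the product, one passes C9, C7, O5, S6 and C4 and returns to C9, a five-membered ring with its one double bond between C9 and C7. C7 holds the one hydrogen on this ring, and C4 keeps its two methyl groups. The side chain on C9 stays as it was: none of its bonds is among those that change.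

What remains is the barrier of this step.

No structure was relaxed in a solvent: each number there rests on single points at the gas-phase geometries and is set against the gas phase; energies are electronic, at B3LYP-D3(BJ)/def2-SVP, the barrier counted from the complex of the two partners; 0.5 kcal/mol or less counts as about the same. For this step the calculation finds a barrier of 23.8 kcal/mol in the gas phase. For acetonitrile, the conductor-like model raises the barrier by 1.6 kcal/mol; SMD raises it by 1.3 kcal/mol. For toluene, the conductor-like model raises the barrier by 0.9 kcal/mol; SMD raises it by 0.5 kcal/mol: the second counts as about the same as in the gas phase. In the conductor-like model the barrier comes out 0.7 kcal/mol higher in acetonitrile than in toluene. Charges are IAO charges. The labelled atoms are C4, S6, O5, C7 and C9 as drawn: C4-C9 and O5-C7 are the new bonds, C4-S6 drops to a single bond, C9-C7 drops to a double bond, and S6-O5 joins the two atoms on both sides of the arrow. The labelled atoms bear 0.44 e less charge, whatever its sign, at the transition state than at the reactant end of the path. Of every 100 steps computed alike whose labelled atoms bear over 0.10 e less charge, signs aside, at the transition state, acetonitrile in the conductor-like model lowers the barrier in 31, leaves it about the same in 35 and raises it in 34: this step is one of the 34 with the higher barrier; in SMD acetonitrile raises this step's barrier. A basis as small as def2-SVP describes oxidised sulfur poorly. On the same geometries the more reliable ωB97M-V/def2-TZVP gives this step a gas-phase barrier of 31.5 kcal/mol.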